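A: Look at the groups in `C/[C:5](=[N:9]\C1CC1)[N-:1][N+:8]#[C:3]c1ccc(Br)cc1>>C[c:5]1[n:9](C2CC2)[c:3](-c2ccc(Br)cc2)[n:8][n:1]1`. C3 carries the bromophenyl ring and is drawn with a triple bond to N8, which bears a formal plus charge. N1, next to N8, bears the formal minus charge. C5 carries a methyl group, and N9, double-bonded to C5, carries a cyclopropyl group.

B: Then what has to change between the two sides?

A: C3-N9 forms. N1-C5 rises to a double bond, C3-N8 drops from a triple to a double bond, and C5-N9 drops to a single bond. The drawn product has a five-membered ring, with the three groups still on their atoms.

A: The step drawn here, read from left to right, is a ring closure of an N-imidoyl nitrile imine to a 4H-1,2,4-triazole.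

B: Where were the structures found?

A: The saddle point and the minima on both sides were optimised at B3LYP-D3(BJ)/def2-SVP, and every other level is a single point on those geometries. The level is B3LYP-D3(BJ)/def2-SVP in the gas phase, the energies are given in electronic energy and a barrier is counted from the reactant at its lowest located minimum, unless something else is named.

B: Then two questions stay open. How high is the barrier at each level, and how far does the number differ from one level to another? Start with the differences. What does a change of basis set do, with the functional kept?

A: Set against B3LYP-D3(BJ)/def2-SVP, B3LYP-D3(BJ)/6-31G(d)//B3LYP-D3(BJ)/def2-SVP lowers the barrier, counted from the reactant at its lowest located minimum, by 1.4 kcal/mol; both barriers are in electronic energy in the gas phase.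

B: Now a change of functional, with the basis set kept.

A: Set against B3LYP-D3(BJ)/def2-SVP, PBE0-D3(BJ)/def2-SVP//B3LYP-D3(BJ)/def2-SVP moves the barrier, counted from the reactant at its lowest located minimum, by 0.4 kcal/mol: the two values count as about the same; both barriers are in electronic energy in the gas phase.

B: And ωB97M-V/def2-TZVP, where functional and basis set both differ?

A: Set against B3LYP-D3(BJ)/def2-SVP, ωB97M-V/def2-TZVP//B3LYP-D3(BJ)/def2-SVP moves the barrier, counted from the reactant at its lowest located minimum, by 0.7 kcal/mol: the two values count as about the same; both barriers are in electronic energy in the gas phase.

B: That leaves the last functional, one basis set after the other.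

A: Set against B3LYP-D3(BJ)/def2-SVP, ωB97X-D/def2-SVP//B3LYP-D3(BJ)/def2-SVP moves the barrier, counted from the reactant at its lowest located minimum, by 0.1 kcal/mol: the two values count as about the same; both barriers are in electronic energy in the gas phase. With the second basis set, set against B3LYP-D3(BJ)/def2-SVP, ωB97X-D/def2-TZVP//B3LYP-D3(BJ)/def2-SVP moves the barrier, counted from the reactant at its lowest located minimum, by 0.1 kcal/mol: the two values count as about the same; both barriers are in electronic energy in the gas phase.

B: Those are the shifts. What are the barriers themselves, in that order of levels?

A: Keeping the structures of the saddle point and of the minima on both sides as B3LYP-D3(BJ)/def2-SVP gave them, the barrier in electronic energy above the reactant at its lowest located minimum in the gas phase is 5.0 kcal/mol at B3LYP-D3(BJ)/def2-SVP, 3.6 kcal/mol at B3LYP-D3(BJ)/6-31G(d), 5.4 kcal/mol at PBE0-D3(BJ)/def2-SVP, 4.3 kcal/mol at ωB97M-V/def2-TZVP, 5.1 kcal/mol at ωB97X-D/def2-SVP and 5.1 kcal/mol at ωB97X-D/def2-TZVP.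

B: One last question: what does the step from the open chain to the ring come to in energy?

A: The step comes to a reaction energy of -53.3 kcal/mol at B3LYP-D3(BJ)/def2-SVP in the gas phase, in electronic energy, between the reactant and the product, each at its lowest located minimum.

B: And with the basis set changed?

A: There it stands at a reaction energy of -56.1 kcal/mol at B3LYP-D3(BJ)/6-31G(d)//B3LYP-D3(BJ)/def2-SVP in the gas phase, in electronic energy, between the reactant and the product, each at its lowest located minimum.

B: The other levels, in the order as before?

A: The calculation has a reaction energy of -58.8 kcal/mol at PBE0-D3(BJ)/def2-SVP//B3LYP-D3(BJ)/def2-SVP in the gas phase, in electronic energy, between the reactant and the product, each at its lowest located minimum. Next stands a reaction energy of -62.7 kcal/mol at ωB97M-V/def2-TZVP//B3LYP-D3(BJ)/def2-SVP in the gas phase, in electronic energy, between the reactant and the product, each at its lowest located minimum. Then comes a reaction energy of -62.3 kcal/mol at ωB97X-D/def2-SVP//B3LYP-D3(BJ)/def2-SVP in the gas phase, in electronic energy, between the reactant and the product, each at its lowest located minimum. Last comes a reaction energy of -60.8 kcal/mol at ωB97X-D/def2-TZVP//B3LYP-D3(BJ)/def2-SVP in the gas phase, in electronic energy, between the reactant and the product, each at its lowest located minimum.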